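`C[C@:8]1([CH:6]=O)[CH:9]=[CH:7][CH:5]=[C:2]1c1ccccc1Cl`

Look first at what stays the same in both reactions. You have a five-membered ring with two carbon-carbon double bonds, and C8 carries a methyl group and a formyl group. What happens? The formyl carbon C6 moves from C8 to the neighbouring ring atom C9: C6-C9 forms and C6-C8 breaks. In the same step C8-C2 and C7-C5 each rise to a double bond, while C9-C7 and C5-C2 each drop to a single bond.

What differs? Only the group on C2, a 2-chlorophenyl in one reaction and a cyclopentyl in the other. The 2-chlorophenyl member runs `C[C@:8]1([CH:6]=O)[CH:9]=[CH:7][CH:5]=[C:2]1c1ccccc1Cl>>C[C:8]1=[C:2](c2ccccc2Cl)[CH:5]=[CH:7][C@@H:9]1[CH:6]=O`, and the cyclopentyl member runs `C[C@@:8]1([CH:6]=O)[CH:9]=[CH:7][CH:5]=[C:2]1C1CCCC1>>C[C:8]1=[C:2](C2CCCC2)[CH:5]=[CH:7][C@H:9]1[CH:6]=O`. Now find the group on the ring. C2 is bonded directly to C8, the atom that loses C6, and that places the group next to a reacting centre. C9, the atom that gains C6, is two ring bonds away from C2.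

You now have some questions to put. How high is each barrier? Does the bond beside the group, C6-C8, look different at the transition state? Does C6-C9? How evenly do the bonds change, and where does each step end?

Take the barrier. Energies are given in electronic energy at ωB97M-V/def2-TZVP//B3LYP-D3(BJ)/def2-SVP in the gas phase, unless something else is named, and a barrier is counted from the reactant at its lowest located minimum. In the calculation, going from the cyclopentyl member to the 2-chlorophenyl member lowers the barrier in electronic energy above the reactant at its lowest located minimum at ωB97M-V/def2-TZVP//B3LYP-D3(BJ)/def2-SVP in the gas phase by 2.5 kcal/mol, from 15.8 kcal/mol to 13.3 kcal/mol.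

Now turn to the transition states. Bond orders are Wiberg bond orders in the IAO basis, at B3LYP-D3(BJ)/def2-SVP. Where does each saddle point stand on its path? The transition state is central in both members. The bond to ask about next is C6-C8, on the atom beside the group, and then C6-C9. The two members are about the same in the mean share of their change in bond order that the two forming and breaking bonds have made, the share of its change in bond order that C6-C9 has made and the share of its change in bond order that C6-C8 has made, all at the transition state. Bond by bond, C6-C8 and C6-C9 are about equally far along at the transition state of the cyclopentyl member.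

How evenly do the bonds change? The calculation has a synchronicity of 0.93 at the transition state of the 2-chlorophenyl member, beside a synchronicity of 0.98 at the transition state of the cyclopentyl member.

And where does each step end? For the two ends, the reaction energy in electronic energy between the separate, relaxed molecules of the two sides at ωB97M-V/def2-TZVP//B3LYP-D3(BJ)/def2-SVP in the gas phase for the cyclopentyl member, -0.1 kcal/mol, is higher than that for the 2-chlorophenyl member, -1.7 kcal/mol.

You can now set a second pair of barriers beside the ones you started from. From the calculation, the barrier in electronic energy above the reactant at its lowest located minimum at B3LYP-D3(BJ)/def2-SVP in the gas phase for the 2-chlorophenyl member, 13.3 kcal/mol, is lower than that for the cyclopentyl member, 15.0 kcal/mol.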